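The drawn reaction is `c1cc(Cl)cc(N2C(=O)[CH2:1][N:9](C2=O)C)c1C.O=C1[N:6](C(=O)c2c1cccc2)[O:5]>>C1(=O)[CH:1][N:9](C(=O)N1c1c(ccc(c1)Cl)C)C.c1c2C([N:6]([OH:5])C(c2ccc1)=O)=O`. In the substrate a five-membered ring holds two carbonyl groups. C1 lies between N9 and one of the ring carbonyl carbons and carries H1. N9 bears a methyl group, and the other ring nitrogen bears a phenyl ring with chloro and methyl substituents. In the phthalimide oxyl, the radical oxygen O5 is bonded to N6, and N6 stands between two carbonyl groups in a five-membered ring fused to a benzene ring. Across the arrow C1-H1 breaks and H1-O5 forms, which leaves a radical at C1 and a hydroxyl group on N6.

As drawn, the step is a hydrogen atom transfer to the phthalimide N-oxyl radical.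

The forecaster was given the structures, the bonds that change, the method and the questions, and no number. The forecaster reasoned that the radical at C1 would gain stabilisation from N9 on one side and the ring carbonyl on the other. It thought the ring would give good overlap between the radical orbital, the lone pair and the carbonyl. C1-H1 should be considerably weaker than an ordinary secondary bond and somewhat weaker than the new oxygen-hydrogen bond, so the step should be modestly exothermic. The forecaster judged polar effects to be mixed. The N9 lone pair was thought to be partly tied up by the urea carbonyl, and the adjacent carbonyl should leave the hydrogen less hydridic. Some charge-transfer stabilisation should remain at the saddle point. The forecaster reasoned that the oxyl would be a sluggish radical because its spin would be spread over the nitrogen-oxygen unit. It expected an intrinsic barrier as well. Zero-point loss of the stretching mode should reduce the barrier, while the loss of soft modes should add a little to the free energy. Modest exothermicity should give a slightly early but nearly central transition state.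

For the energies, the scale is gas-phase free energy (low modes after Grimme, 1 atm and 298 K), from the complex of both partners. The source of the coordinates and energies is OrbMol v2, a neural network potential. The potential approximates ωB97M-V/def2-TZVPD. A small network taught on like steps at the potential's target DFT level adjusted the electronic energies and left the geometries unchanged.

The step has an activation barrier of 19.5 kcal/mol; the blind forecast of 11.0 kcal/mol for the barrier lies 8.5 kcal/mol under the calculated value. Next comes a reaction energy of -0.8 kcal/mol between the minima at either end, where the products remain together as one complex. Just one starting conformer and arrangement of the partners was followed.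

The geometry can be read outward from the radical centre. The optimised structures have a C1-N9 distance of 1.44 Å at the reactant end of the path, C1-N9 measuring 1.39 Å at the transition state and C1-N9 measuring 1.35 Å at the path's end. On the oxyl side they have N6-O5 at 1.25 Å at the path's start, N6-O5 measuring 1.32 Å at the transition state and N6-O5 measuring 1.36 Å at the product end.

Turning to the transferred hydrogen, the structures show C1-H1 at 1.09 Å at the reactant end and C1-H1 measuring 1.31 Å at the saddle point. The guess of 1.27 Å for C1-H1 is 0.04 Å shorter than the calculated value. At the oxygen, the calculation gives H1-O5 at 0.98 Å in the path's last minimum and H1-O5 measuring 1.23 Å at the saddle point. The guess of 1.26 Å for H1-O5 is 0.03 Å longer than the calculated value. Not drawn is a hydrogen bond at the end, from the former H1 to a carbonyl oxygen (two bonds from C1). Thermal terms come from the uncorrected potential.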